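In `C/[N:8]=[N+:4](\C)[N-:3]c1ccccc1` a chain of three nitrogen atoms runs N8, N4, N3. N8 at one end carries a methyl group, N4 in the middle carries a second methyl group and the formal positive charge, and N3 at the other end carries a phenyl ring and the formal negative charge. N8 and N4 are joined by a double bond as drawn. In `CS[C:2]#[CH:1]` the two carbons of the triple bond differ: C2 carries the methylthio group, C1 a single hydrogen. The whole change as drawn is `C/[N:8]=[N+:4](\C)[N-:3]c1ccccc1.CS[C:2]#[CH:1]>>CS[C:2]1=[CH:1][N:8](C)[N:4](C)[N:3]1c1ccccc1`. As drawn, from left to right, this step is a 1,3-dipolar cycloaddition of an azimine to an alkyne.

Reading the two sides against each other, two bonds form. N8-C1 joins the methyl-bearing end of the nitrogen chain to the carbon with the hydrogen, and N3-C2 joins the phenyl-bearing end to the carbon with the sulfur. N8-N4 drops to a single bond, and C1-C2 is drawn triple on the left and double on the right. The new ring as drawn holds five atoms, C1, C2, N3, N4 and N8, and the formal charges are gone from it. Both methyl groups stay on their nitrogens, the phenyl ring stays on N3, and the methylthio group stays on C2.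

The drawings leave the path itself open. What follows is electronic energy at B3LYP-D3(BJ)/def2-SVP in the gas phase wherever nothing else is named, with each barrier counted from the complex of the two partners. By bond order is meant the Wiberg bond order in the IAO basis, by charge the IAO charge.

Where does the transition state lie? The transition state comes at 38% of the stretch of the path in which the bonds change, and judged by how far the bond changes have come, the transition state is early. The two forming bonds are the place to look there, N8-C1 and N3-C2: 38% into the stretch of the path in which the bonds change, the electronic energy at B3LYP-D3(BJ)/def2-SVP in the gas phase stands at 17.5 kcal/mol above the complex of the two partners; N8-C1 is 1.95 Å long (bond order 0.42), N3-C2 is 2.49 Å long (0.22).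

How high is the climb to it? The calculation gives a barrier in electronic energy above the complex of the two partners at B3LYP-D3(BJ)/def2-SVP in the gas phase that comes to 17.5 kcal/mol. Right beside it stands a barrier in electronic energy above the complex of the two partners at ωB97M-V/def2-TZVP//B3LYP-D3(BJ)/def2-SVP in the gas phase that comes to 19.8 kcal/mol.

Do N8-C1 and N3-C2 change together, or one after the other? Along the path N3-C2 lags behind N8-C1. Along the path the bonds change in one stage. Each bond has its own mark on the path: N8-C1 reaches half of its change at 43% of the stretch of the path in which the bonds change, and N3-C2 reaches half of its change at 67% of that stretch.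

Now to N3-C2 again, with N8-C1 beside it: 75% into the stretch of the path in which the bonds change, the electronic energy at B3LYP-D3(BJ)/def2-SVP in the gas phase stands at 1.9 kcal/mol below the complex of the two partners; N8-C1 is 1.45 Å long (bond order 1.02), N3-C2 is 2.07 Å long (0.61). At 75% of that stretch the path is not yet at its end: the energy there lies 52.2 kcal/mol above the minimum at the product end of the path. The reaction has a reaction energy of -54.1 kcal/mol in electronic energy between the minima at the two ends of the path at B3LYP-D3(BJ)/def2-SVP in the gas phase.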